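The groups on and next to the reacting atoms can be read off the drawn reaction: `COC(=O)[C:10]1=[C:4](c2ccc(Br)cc2)[N:1](C)[C:2](=[O:6])[C:8]1=[O:3]>>COC(=O)[C:10](/[C:4](c1ccc(Br)cc1)=[N:1]/C)=[C:8]=[O:3].[C-:2]#[O+:6]`. As drawn, from left to right, this step is a loss of carbon monoxide from a pyrrole-2,3-dione to an imidoylketene.

What sits at the reacting atoms? N1 carries a methyl group. C4 carries a phenyl ring with a bromine para to the point of attachment. C10 carries a methyl ester group. C2 bears O6 as an amide carbonyl on N1, and C8 bears O3 as a ketone carbonyl.

What is the molecule on the left? It is a five-membered ring of four carbons and one nitrogen. The ring runs from N1 through C2, C8, C10 and C4 and back to N1. Its two carbonyl carbons are neighbours, and its one carbon-carbon double bond joins C4 and C10.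

What stands on the right? There are two molecules. One is an open chain in which C10 is bonded to the ester carbon, to C4 and to C8. C10, C8 and O3 form the cumulated double bonds of the ketene, and C4 and N1 are joined by a carbon-nitrogen double bond. The other molecule is carbon monoxide, made of C2 and O6 and drawn with a triple bond, a formal negative charge on C2 and a formal positive charge on O6.

Which bonds are gone? N1-C2 breaks and C2-C8 breaks, and these are the two ring bonds of C2.

Which bonds are new? No two atoms are joined on the product side that were unbonded in the reactant. Instead, N1-C4 rises to a double bond, C10-C4 drops to a single bond, and C8-C10 rises to a double bond.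

By reaction energy is meant the difference between the separate, relaxed molecules of the two sides; both levels are run on one set of geometries, from B3LYP-D3(BJ)/def2-SVP; electronic energies in the gas phase are used throughout. This step's reaction energy is 39.9 kcal/mol at B3LYP-D3(BJ)/def2-SVP and 30.7 kcal/mol at B3LYP-D3(BJ)/def2-TZVP; that is a shift of -9.2 kcal/mol. Within the class, over 226 counted steps, shifts run from -9.6 kcal/mol to -8.5 kcal/mol in eight cases of ten, with a median of -9.1 kcal/mol; among those counted, this step lies inside that span. For a further step of this class, take 9.1 kcal/mol off its reaction energy at B3LYP-D3(BJ)/def2-SVP to estimate the one at B3LYP-D3(BJ)/def2-TZVP, give or take 0.6 kcal/mol, that span's farthest reach from its median; what the margin covers is the shift's spread among the counted steps, not the error of either level. This step by the rule: 39.9 kcal/mol less 9.1 kcal/mol comes to 30.8 kcal/mol; the calculation at B3LYP-D3(BJ)/def2-TZVP has 30.7 kcal/mol; the difference, 0.1 kcal/mol, is inside the margin.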